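`[H]/N=[C:5](/N)[C:8](C)(C)[C-:4]=[NH2+:3]`

C4-C5 has to form and C5-C8 has to break in the reaction `[H]/N=[C:5](/N)[C:8](C)(C)[C-:4]=[NH2+:3]>>[H]/N=[C:5](/N)[C:4]([NH2:3])=[C:8](C)C`. The steps classed with this one are steps that start from one molecule, taken from a public data set and computed anew; they share one pattern of bonds with it: a carbon-carbon bond forms, a carbon-carbon bond breaks, a carbon-carbon single bond becomes a double bond and a carbon-nitrogen double bond becomes a single bond. Of a structure only the changing bonds, and which of them have an atom in common, decide on membership; 9 non-hydrogen atoms is the largest member's size. The reactant is a single neutral molecule with two formal charges on neighbouring atoms: C4 carries the negative one and N3, which bears two hydrogens, carries the positive one, and a double bond joins them. Apart from N3, the only atom bonded to C4 is C8. C8 is a quaternary carbon: it bears two methyl groups and is bonded to both C4 and C5. C5 is the central carbon of an amidine group, with a doubly bonded nitrogen that bears one hydrogen and a singly bonded amino nitrogen. In the step, the amidine group passes from C8 to the neighbouring carbon C4. C4-N3 drops to a single bond, and C4-C8 rises to a double bond. At the saddle point, C4, C5 and C8 form a three-membered ring, with N3 outside it. In the product, which has no formal charges, C4 bears the amino nitrogen N3, the amidine carbon C5 and the new double bond to C8. The two barriers are taken from the minimum at the reactant end of the path; one level serves throughout, B3LYP-D3(BJ)/def2-SVP in the gas phase, for geometries and harmonic frequencies too; in this class one molecule passes through the saddle point. The zero-point energy is the vibrational energy left at absolute zero; the saddle point's share less the starting point's is added to the electronic barrier. For this step the calculation gives 30.8 kcal/mol in electronic energy and 28.7 kcal/mol with zero-point energy: its correction is -2.1 kcal/mol. The class is counted over 114 steps: their median correction is -1.7 kcal/mol, and four in five of them fall between -2.2 kcal/mol and -1.3 kcal/mol; the step told here lies inside that range. On a further step of the class take 1.7 kcal/mol off the electronic barrier and keep a margin of 0.5 kcal/mol: that held in at least four of five counted steps. Here: 29.1 kcal/mol with the median correction, 28.7 kcal/mol by the calculation: 0.4 kcal/mol apart, inside the margin.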